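What is the barrier of the step `O=C1CC[N+:4](=[CH2:6])[N-:3]1.CN(C)[CH:1]=[CH2:9]>>CN(C)[C@H:1]1[N:3]2C(=O)CC[N:4]2[CH2:6][CH2:9]1`, and how many different numbers can correctly carry that name for one saddle point?

C6-C9 and N3-C1 are the two bonds that have to be made. C6, the methylene carbon on N4, forms a new bond to C9, the unsubstituted end of the alkene. N3, the formally negative nitrogen, forms a new bond to C1, the carbon that bears the dimethylamino group. C6-N4 drops to a single bond, and C9-C1 drops to a single bond. A new ring closes through C1, N3, N4, C6 and C9, and the formal charges on N3 and N4 are gone in the product `CN(C)[C@@H]1CCN2CCC(=O)N12`. As drawn, from left to right, this step is a 1,3-dipolar cycloaddition of an azomethine imine to an alkene. The saddle point on this path has the exo shape.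

How high does that saddle point lie above the starting molecules? Which way does each term beyond the bare electronic energy move the number, and how far? What does the standard state do to it?

The answer needs a convention to begin with. The setting, unless another is named: electronic energy, ωB97M-V/def2-TZVP//B3LYP-D3(BJ)/def2-SVP, the gas phase, with a barrier measured from the separated molecules. For the bare electronic energy, the calculation finds a 3.2 kcal/mol barrier in electronic energy above the separated molecules at ωB97M-V/def2-TZVP//B3LYP-D3(BJ)/def2-SVP in the gas phase.

Zero-point energy is the vibrational energy that every molecule retains at absolute zero. With this term included, the step has a 4.9 kcal/mol barrier in electronic energy with zero-point energy above the separated molecules at ωB97M-V/def2-TZVP//B3LYP-D3(BJ)/def2-SVP in the gas phase.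

Enthalpy is the next kind of energy in the sequence. Here the step shows a 4.4 kcal/mol barrier in enthalpy above the separated molecules at ωB97M-V/def2-TZVP//B3LYP-D3(BJ)/def2-SVP in the gas phase.

Free energy comes next, in its harmonic form to begin with. The step now faces a 17.9 kcal/mol barrier in free energy (harmonic, 1 atm) above the separated molecules at ωB97M-V/def2-TZVP//B3LYP-D3(BJ)/def2-SVP in the gas phase. Treating the low modes after Grimme, at the same standard state, yields an 18.3 kcal/mol barrier in free energy (low modes after Grimme, 1 atm) above the separated molecules at ωB97M-V/def2-TZVP//B3LYP-D3(BJ)/def2-SVP in the gas phase.

The remaining change is the standard state, which passes from a pressure to a concentration. The harmonic treatment then gives a 16.0 kcal/mol barrier in free energy (harmonic, 1 M) above the separated molecules at ωB97M-V/def2-TZVP//B3LYP-D3(BJ)/def2-SVP in the gas phase. The treatment after Grimme comes to a 16.4 kcal/mol barrier in free energy (low modes after Grimme, 1 M) above the separated molecules at ωB97M-V/def2-TZVP//B3LYP-D3(BJ)/def2-SVP in the gas phase.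

Where does the step lead? The path shows a -26.9 kcal/mol reaction energy in electronic energy between the minima at the two ends of the path at B3LYP-D3(BJ)/def2-SVP in the gas phase. The step has a -33.3 kcal/mol reaction energy in electronic energy between the minima at the two ends of the path at ωB97M-V/def2-TZVP//B3LYP-D3(BJ)/def2-SVP in the gas phase.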